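`[H]/N=N\[CH:8]=[CH:9]\[CH:4](O)[CH:2]=O`

I start with the bonds. C2-C8 forms. C4-C2 breaks. Those are the two events that carry the formyl carbon C2 from one end of a three-carbon unit to the other.

Here is the reactant with its labels: `[H]/N=N\[CH:8]=[CH:9]\[CH:4](O)[CH:2]=O`. C4 bears the hydroxyl group and the aldehyde carbon C2. C4 is joined to C9, and C9 is double-bonded to C8. C8 bears the diazene nitrogen. The product is `[H]/N=N\[CH:8]([CH:2]=O)/[CH:9]=[CH:4]\O`. Now C2 stands on C8, and the double bond is drawn between C9 and C4. I note the two bonds of the chain as well. C4-C9 rises to a double bond. C8-C9 drops to a single bond. The aldehyde oxygen stays on C2 throughout, and the hydroxyl group stays on C4.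

I count the reacting atoms: C2, C4, C9, C8. At the transition state they form a ring of four atoms.

My questions are these. Where on the path does the transition state lie? How do C2-C8 and C4-C2 stand there? Does C2 let go of C4 and take hold of C8 in the same stretch, or one after the other? And how high is the barrier?

I need two conventions before I go on. On energies: unless something else is named, an energy here is an electronic energy at B3LYP-D3(BJ)/def2-SVP in the gas phase, and a barrier is counted from the minimum at the reactant end of the path. On bonding: by bond order is meant the Wiberg bond order in the IAO basis.

I walk the path from the reactant end. What I watch is C2 and its two distances, one to C4 and one to C8. I go directly to the top, where C2 sits between its two partners. The calculation finds that at 47% of the stretch of the path in which the bonds change the electronic energy at B3LYP-D3(BJ)/def2-SVP in the gas phase is 50.9 kcal/mol above the minimum at the reactant end of the path, with C2-C8 at 2.23 Å (bond order 0.28), C4-C2 at 2.12 Å (0.32). That settles the location of the saddle point and the state of both bonds there.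

Now the sequence of the two events. I commit to what the computed path says: along the path C4-C2 changes before C2-C8.

Next I look near the product end. The thing to check is again C2, now with C8 as its neighbour and C4 as the atom left. In the computed path, at 96% of the stretch of the path in which the bonds change the electronic energy at B3LYP-D3(BJ)/def2-SVP in the gas phase is 19.4 kcal/mol above the minimum at the reactant end of the path, with C2-C8 at 1.57 Å (bond order 0.89), C4-C2 at 2.49 Å (0.08).

That leaves the height. The path's own top corresponds to a barrier of 50.9 kcal/mol in electronic energy above the minimum at the reactant end of the path at B3LYP-D3(BJ)/def2-SVP in the gas phase. A single-point energy on the same geometries yields a barrier of 58.3 kcal/mol in electronic energy above the minimum at the reactant end of the path at ωB97M-V/def2-TZVP//B3LYP-D3(BJ)/def2-SVP in the gas phase.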